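The reaction as drawn is `O=[C:2](/[CH:6]=[CH:4]/c1cccs1)N1S(C=CCC1)(=O)=O.C(C[S-:9])(=O)OC>>c1csc(c1)[C@@H:4]([S:9]CC(=O)OC)/[CH:6]=[C:2](\[O-])N1S(C=CCC1)(=O)=O`. The thioglycolate thiolate carries its negative charge on S9, and an ester group stands on the neighbouring methylene carbon. In the substrate, C2 is a carbonyl carbon bonded to the ring nitrogen, C6 joins C2 to C4, and C4 bears the thienyl ring. The ring nitrogen is also bonded to a sulfonyl sulfur. In the product, S9 is bonded to C4: the bond C4-S9 forms, C6-C4 and the carbonyl bond of C2 each drop to a single bond, and C2-C6 rises to a double bond, with the negative charge drawn on the oxygen of C2. Read left to right, the step is a conjugate addition of a thiolate to an unsaturated carbonyl compound.

The forecaster saw the structures, the bonds that change, the method and the questions, and no number. The forecaster reasoned that the sulfonyl group would withdraw electrons strongly and would keep the nitrogen lone pair from donating into the carbonyl. It reasoned that the acceptor would then be much more electrophilic than an ordinary amide and that the developing enolate would gain stabilisation. The forecaster expected the thienyl ring on C4 to work against this by donating into the alkene and losing that conjugation on addition. The forecaster judged that the neighbouring ester group would slightly moderate the nucleophilicity of the thiolate. The forecaster argued that in the gas phase the barrier would arise only from reorganisation within the bound partners. It reasoned that giving up the contacts of the anion with the polarised hydrogens and the sulfonyl region would cost a little. The forecaster concluded with one figure for the barrier. The forecaster reasoned that the forming C4-S9 bond would remain much longer at the transition state than in the product because anionic sulfur would form its long, soft bond late in the energy profile.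

Both geometries and energies are those of OrbMol v2, which is a neural network potential. The potential approximates ωB97M-V/def2-TZVPD. Geometries and energies both include a correction from a small network taught on similar steps at the potential's target DFT level. Gas-phase electronic energy is meant, measured from the complex of both partners. This addition has a 6.9 kcal/mol barrier; the blind forecast of 7.0 kcal/mol for the barrier lies 0.1 kcal/mol over the calculated value. Next comes a reaction energy of -1.4 kcal/mol between the path's two minima. Only one starting conformer and arrangement of the partners was followed.

The charges and the Wiberg bond orders were taken from GFN2-xTB. The saddle point shows C4-S9 with a bond order of 0.24 at the transition state, C6-C4 with a bond order of 1.54 and C2-C6 with a bond order of 1.18. The substrate has taken up electron density at the saddle point, and the thioglycolate thiolate has given up electron density at the saddle point. The new bond appears in the product with C4-S9 of length 1.89 Å at the path's end. The saddle point has a C4-S9 length of 2.67 Å in the transition state; the forecast of 2.45 Å for C4-S9 is 0.22 Å shorter than the calculated value. The saddle point lies below the separated partners.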